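I start with what is drawn. The reactant is `[H]/N=C(\NC)C(C)=O`, with labels `[H]/N=[C:3](\NC)[C:8](=O)[CH3:7]`. C3 is the carbon of an imine. It also carries a methylamino group and the carbonyl carbon C8. C8 bears the oxygen and the methyl carbon C7. H7 is one of the hydrogens on C7.

Now the products: `[H]/N=[CH:3]\NC` and `[CH2:7]=[C:8]=O`. One molecule becomes two. I list the changes. C3-C8 breaks. C7-H7 breaks. C3-H7 forms. C8-C7 rises to a double bond. The reacting atoms C3, C8, C7 and H7 make a ring of four atoms at the transition state. I commit to that picture and move on.

What would one expect from the structures alone? A forecaster reasoned that a hydrogen shift across four centres should have poor overlap and therefore a costly saddle. It thought the polar substituents would ease that cost somewhat, and its estimate of the barrier should be read with that in mind. The forecaster expected the transition state to sit late, since it thought that splitting one molecule into two fragments would cost energy. The forecaster reasoned that the heavy-atom bond would stretch first, because that stretch should build carbanion-like character at C3. That character was expected to draw the hydrogen across afterwards, in a sharper event. The forecaster pictured a path in two stages through one saddle.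

Now I walk the path. I need conventions before any number. On energies: barriers are counted from the minimum at the reactant end of the path; unless something else is named they are given in electronic energy, in the gas phase, at B3LYP-D3(BJ)/def2-SVP. On bonding: the bond orders are of Wiberg's kind, in the IAO basis.

I pick a point on the climb and look at the hydrogen and at the carbon-carbon link. The calculation finds that 28% into the stretch of the path in which the bonds change, the electronic energy at B3LYP-D3(BJ)/def2-SVP in the gas phase stands at 67.8 kcal/mol above the minimum at the reactant end of the path; C3-H7 is 1.85 Å long (bond order 0.05), C7-H7 is 1.38 Å long (0.59), C3-C8 is 1.79 Å long (0.71).

Where is the top? In the calculation, the transition state lies at 42% of the stretch of the path in which the bonds change. What do the three bonds look like there, relative to each other? Two facts are available. C7-H7 is further along than C3-H7 at the transition state. C3-C8 is further along than C3-H7 at the transition state.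

How high is the top? The path's own summit gives a barrier of 85.6 kcal/mol in electronic energy above the minimum at the reactant end of the path at B3LYP-D3(BJ)/def2-SVP in the gas phase. A single-point check on the same geometry gives a barrier of 88.1 kcal/mol in electronic energy above the minimum at the reactant end of the path at ωB97M-V/def2-TZVP//B3LYP-D3(BJ)/def2-SVP in the gas phase.

Next I want the midpoints of the individual bond changes. For the methyl hydrogen, C7-H7 reaches half of its change at 32% of the stretch of the path in which the bonds change. For the carbon-carbon link, C3-C8 reaches half of its change at 44% of that stretch. For the new bond to hydrogen, C3-H7 reaches half of its change at 49% of that stretch. The forecast that the heavy-atom bond would go first does not hold: C7-H7 reaches its midpoint before C3-C8.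

Then I go to the product end. What to look at there is the gap between the two fragments and the hydrogen on its new carbon. Computed, 96% into the stretch of the path in which the bonds change, the electronic energy at B3LYP-D3(BJ)/def2-SVP in the gas phase stands at 53.5 kcal/mol above the minimum at the reactant end of the path; C3-H7 is 1.10 Å long (bond order 0.83), C7-H7 is 2.13 Å long (0.01), C3-C8 is 2.32 Å long (0.07).

Time to settle the accounts, one item at a time. The height: the blind forecast of 62.0 kcal/mol for the barrier in electronic energy above the minimum at the reactant end of the path at B3LYP-D3(BJ)/def2-SVP in the gas phase was 23.6 kcal/mol too low. As for where the saddle sits, the blind forecast that the transition state would be late does not hold: judged by how far the bond changes have come, the transition state is central. The forecast that the path would run in two stages does not hold: the path has a single stage. On the sequence of the bonds, the forecast that C3-C8 would change before C3-H7 along the path has the numbers leaning in its favour: they put C3-C8 ahead of C3-H7, though not by enough on every measure for a firm call.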